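As drawn, the reactant `[H]/[O+:5]=[C-:3]/[CH:8](O)[C:1](N)=O` has three groups around C8: a hydroxyl group, the carboxamide carbon C1 with its amino group and carbonyl oxygen, and the formally negative carbon C3. C3 in turn is doubly bonded to the protonated, formally positive oxygen O5 and carries no further substituent. The product `N[C:1](=O)/[C:3]([OH:5])=[CH:8]/O` is neutral throughout and holds the same atoms in another connectivity. The amide carbon now sits on C3, which also keeps O5 as a hydroxyl group, and C8 is left with its hydrogen and its own hydroxyl group.

Comparison of the two drawings fixes the bond changes. C1-C3 forms, C1-C8 breaks, C8-C3 rises to a double bond, and C3-O5 drops to a single bond. The step is thus a shift of the whole carboxamide group from one carbon to its neighbour. At the saddle point C1, C3 and C8 make up a three-membered ring of reacting atoms, while C3-O5 lies outside that ring.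

The saddle point and the minima on both sides of it were optimised at B3LYP-D3(BJ)/def2-SVP in the gas phase; the other levels considered are single points on these structures. Two questions are open. How high is the barrier to this shift, and how does the number differ among the levels applied to this one saddle point? One convention is needed beforehand: unless something else is named, an energy here is an electronic energy at B3LYP-D3(BJ)/def2-SVP in the gas phase, and a barrier is counted from the minimum at the reactant end of the path.

On the barrier, keeping the structures of the saddle point and of the minima on both sides as B3LYP-D3(BJ)/def2-SVP gave them, the barrier in electronic energy above the minimum at the reactant end of the path in the gas phase is 12.7 kcal/mol at B3LYP-D3(BJ)/def2-SVP, 12.8 kcal/mol at B3LYP/def2-SVP and 13.9 kcal/mol at M06-2X/def2-TZVP.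

The reaction energies form a separate set. The geometry's own level yields a reaction energy of -55.1 kcal/mol in electronic energy between the minima at the two ends of the path at B3LYP-D3(BJ)/def2-SVP in the gas phase. With the dispersion term left out, the calculation finds a reaction energy of -55.3 kcal/mol in electronic energy between the minima at the two ends of the path at B3LYP/def2-SVP//B3LYP-D3(BJ)/def2-SVP in the gas phase. The third level returns a reaction energy of -52.9 kcal/mol in electronic energy between the minima at the two ends of the path at M06-2X/def2-TZVP//B3LYP-D3(BJ)/def2-SVP in the gas phase.

There remain the shifts of the barrier. For the dispersion term, at B3LYP-D3(BJ)/def2-SVP, in electronic energy, the D3(BJ) dispersion term moves the barrier, counted from the minimum at the reactant end of the path, by 0.1 kcal/mol, which counts as about the same. For the remaining level, set against B3LYP-D3(BJ)/def2-SVP, M06-2X/def2-TZVP//B3LYP-D3(BJ)/def2-SVP raises the barrier, counted from the minimum at the reactant end of the path, by 1.2 kcal/mol, both in electronic energy in the gas phase.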